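Two groups sit next to the reacting atoms in `CCC[C:3]#[N+:6][S-:4].COC[CH:2]=[CH2:5]>>CCC[C:3]1=[N:6][S:4][CH2:5][C@@H:2]1COC`: a propyl chain on C3 and a methoxymethyl group on C2. As drawn, from left to right, this step is a 1,3-dipolar cycloaddition of a nitrile sulfide to an alkene.

The nitrile sulfide `CCC[C:3]#[N+:6][S-:4]` offers a chain of three reacting atoms: C3, N6 and S4. C3 carries the propyl chain and a triple bond to N6. N6 bears a formal positive charge and a single bond to S4, and S4 bears a formal negative charge and no further group. C3 and S4 are the two ends of this chain, and each of them takes up a new bond; N6 in the middle receives none. The alkene `[CH2:5]=[CH:2]COC` brings two reacting atoms, C2 and C5, joined by a double bond. C2 holds one hydrogen and the methoxymethyl group, whose oxygen stands one carbon away from C2 and has no bond that changes. C5 is a plain methylene end with two hydrogens.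

Two bonds form in this step. C3-C2 joins the carbon end of the nitrile sulfide to the substituted alkene carbon, and S4-C5 joins the sulfur end to the methylene end. No bond breaks as drawn. The C3-N6 triple bond drops to a double bond, and the C2-C5 double bond drops to a single bond. The bond between nitrogen and sulfur stays single as drawn, and neither formal charge remains on the right-hand side.

The product `CCC[C:3]1=[N:6][S:4][CH2:5][C@@H:2]1COC` has a new five-membered ring of three carbons, one nitrogen and one sulfur. C2 is now a stereocentre, drawn as one configuration, with the methoxymethyl group and one hydrogen on it, and C3 keeps the propyl chain.

B3LYP-D3(BJ)/def2-SVP for energies, geometries and harmonic frequencies alike, ideal gases at 298.15 K and 1 atm each; in this class two molecules meet at the saddle point, and barriers count from the separated molecules. A Gibbs free energy of activation adds to the electronic barrier the changes in zero-point energy, thermal enthalpy and, times minus the temperature, entropy. The barrier goes from 4.2 kcal/mol in electronic energy to 17.4 kcal/mol in free energy: by +13.2 kcal/mol. By itself the entropy term is +12.6 kcal/mol: two molecules that moved freely are one unit at the saddle point, and that motion is now vibration. Over 491 counted reactions of the class: a median of +13.3 kcal/mol, +12.2 kcal/mol to +14.8 kcal/mol for four in five; here it lies inside that range. For a further reaction of the class: its electronic barrier plus 13.3 kcal/mol, margin 1.5 kcal/mol: enough in at least four of five counted reactions. Here: 17.5 kcal/mol by the sum, 17.4 kcal/mol by the calculation: 0.1 kcal/mol apart, inside the margin.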